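`CC(=O)N[C@@]1(C)C[C@@H:8]2[N:4]=[N:5][C@@:9]1(C)[N:7]=[N:3]2`

C9 carries a methyl group and C8 a single hydrogen; the ring carbon next to C9 bears a further methyl group and an acetylamino group, and the ring carbon next to C8 is a methylene. The reaction as drawn is `CC(=O)N[C@@]1(C)C[C@@H:8]2[N:4]=[N:5][C@@:9]1(C)[N:7]=[N:3]2>>CC(=O)N[C@@]1(C)C[CH:8]=[N:4][N:5]=[C:9]1C.[N:3]#[N:7]`. The step drawn here, read from left to right, is a retro-Diels-Alder loss of dinitrogen from the bicyclic adduct of an azine and an alkene. On the left stands one molecule, `CC(=O)N[C@@]1(C)C[C@H:8]2[N:3]=[N:7][C@:9]1(C)[N:5]=[N:4]2`, in which three two-atom bridges link the bridgehead carbons C8 and C9. One bridge is the pair N4 and N5, joined by a double bond, with N4 on C8 and N5 on C9. A further bridge is the pair N3 and N7, also joined by a double bond, with N3 on C8 and N7 on C9. The remaining bridge is the methylene carbon and the carbon with the acetylamino group. The right side holds two molecules: the six-membered ring `CC(=O)N[C@@]1(C)C[CH:8]=[N:4][N:5]=[C:9]1C` and dinitrogen, `[N:3]#[N:7]`. C9-N7 breaks and N3-C8 breaks, and N3 and N7 leave as that dinitrogen, where N7-N3 rises to a triple bond. No pair of atoms that was apart on the left is bonded on the right. C9-N5 rises to a double bond, C8-N4 rises to a double bond, and N4-N5 drops to a single bond. A reaction energy is the difference between the separate, relaxed molecules of the two sides; one set of geometries, optimised at B3LYP-D3(BJ)/def2-SVP, serves both levels; the energies are electronic, in the gas phase. From B3LYP-D3(BJ)/def2-SVP to B3LYP-D3(BJ)/def2-TZVP this step's reaction energy goes from -32.8 kcal/mol to -38.2 kcal/mol: the reaction energy shifts by -5.4 kcal/mol. Over 538 counted steps of this class, the median shift is -5.9 kcal/mol, with eight of ten between -6.4 kcal/mol and -5.3 kcal/mol; this step, one of those counted, lies inside that span. As to a further step of the class, take 5.9 kcal/mol off the value at B3LYP-D3(BJ)/def2-SVP, and the result estimates its reaction energy at B3LYP-D3(BJ)/def2-TZVP, usually to within 0.6 kcal/mol, that span's farthest reach from its median; that margin is on the change of level alone. Applied to this step, the rule turns -32.8 kcal/mol into -38.7 kcal/mol (less 5.9 kcal/mol); the value computed at B3LYP-D3(BJ)/def2-TZVP is -38.2 kcal/mol; the difference, 0.5 kcal/mol, is inside the margin.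

How often such an estimate holds was counted on some computed cases of the class; for further cases it may hold less often.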